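We start with the bonds, and we put the whole reaction on the board: `C/[CH:9]=[CH:4]\N.C[C:6](O)=[C:8](C)C>>C[C@:6]1(O)[C:8](C)(C)[C@@H:4](N)[C@H:9]1C`. Two new bonds have to form, C6-C9 and C8-C4. C6-C8 drops to a single bond, and C4-C9 drops to a single bond as well. Let us read the substituents off the drawing. C9 carries a methyl group and C4 carries the amino group. In the partner, C6 carries a methyl group and the hydroxyl group, while C8 carries two methyl groups. In the product these four carbons close into a ring of four atoms, with C6 joined to C8 and C9, and C4 joined to C8 and C9.

At the saddle point, the reacting atoms form a ring of four atoms. That saddle point and the minima on both sides are optimised at B3LYP-D3(BJ)/def2-SVP, and every other level is a single point on those geometries. How high does the saddle point stand above the two separated molecules? And at each of the other levels, which way does that number shift, and by how much? Before any energy goes on the board, we fix the convention: energies are given in electronic energy at B3LYP-D3(BJ)/def2-SVP in the gas phase, unless something else is named, and a barrier is counted from the separated molecules.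

We take the shifts first, and we begin with B3LYP/def2-SVP. For this single point, the calculation finds that, in electronic energy in the gas phase, the change from B3LYP-D3(BJ)/def2-SVP to B3LYP/def2-SVP//B3LYP-D3(BJ)/def2-SVP raises the barrier, counted from the separated molecules, by 10.9 kcal/mol. Our next single point is at ωB97M-V/def2-TZVP. Here the computed result is that, in electronic energy in the gas phase, the change from B3LYP-D3(BJ)/def2-SVP to ωB97M-V/def2-TZVP//B3LYP-D3(BJ)/def2-SVP raises the barrier, counted from the separated molecules, by 6.9 kcal/mol.

Now, what are the barriers themselves, level by level? As computed, the barrier in electronic energy above the separated molecules in the gas phase, always with the saddle point and the minima on both sides as optimised at B3LYP-D3(BJ)/def2-SVP, comes to 58.2 kcal/mol at B3LYP-D3(BJ)/def2-SVP, 69.1 kcal/mol at B3LYP/def2-SVP and 65.1 kcal/mol at ωB97M-V/def2-TZVP.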